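`CCC(=O)[C@H:7]1[CH2:8][C:1](C(F)(F)F)=[N:5]1>>CCC(=O)/[CH:7]=[N:5]/[C:1](C(F)(F)F)=[CH2:8]`

`CC(=O)c1ccc([C@@H:7]2[CH2:8][C:1](C(F)(F)F)=[N:5]2)cc1>>CC(=O)c1ccc(/[CH:7]=[N:5]/[C:1](C(F)(F)F)=[CH2:8])cc1`

Taken from left to right as drawn, the one reaction is a four-electron ring opening of a 1-azetine and so is the other.

In the propanoyl member and the 4-acetylphenyl member alike, the left-hand side is a four-membered ring of one nitrogen and three carbons. Its atoms run C7, C8, C1, N5 and back to C7, with a double bond between C1 and N5 and a trifluoromethyl group on C1. The right-hand side of each reaction is an open chain of the same four atoms, running C8, C1, N5, C7, with C8 as a methylene end. C8-C7 is lost. N5-C7 rises to a double bond, and C8-C1 rises to a double bond. C1-N5 drops to a single bond. The one group that is changed stands on C7, an atom whose bonds change. In the propanoyl member, C7 is bonded to the carbonyl carbon of a propanoyl group. In the 4-acetylphenyl member, C7 is bonded to a carbon of a benzene ring, and an acetyl group stands on the ring carbon opposite that point of attachment. On the left-hand side, the group is attached to a ring atom bonded to both C8 and N5. On the right-hand side, it is attached to the chain end C7, which is double-bonded to N5.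

Lower means more negative or less positive, and a lower member is named only where the two differ by more than 1.0 kcal/mol; the reaction energies compared are electronic ones, for the gas phase; at neither level is a structure relaxed again: reactants and products stand as optimised at B3LYP-D3(BJ)/def2-SVP; both reaction energies are defined alike: the difference between the reactant and the product, each at its lowest located minimum, with the left-hand side subtracted. At M06-2X/def2-TZVP the reaction energy of the propanoyl member is -6.7 kcal/mol and that of the 4-acetylphenyl member -10.5 kcal/mol, so that the 4-acetylphenyl member lies 3.8 kcal/mol lower. At ωB97M-V/def2-TZVP, -4.0 kcal/mol is computed as the reaction energy of the propanoyl member, -7.5 kcal/mol as that of the 4-acetylphenyl member, so that the 4-acetylphenyl member lies 3.5 kcal/mol lower. The 4-acetylphenyl member's reaction energy less the propanoyl member's equals the energy of an exchange on paper, in which the 4-acetylphenyl member's reaction runs forwards and the propanoyl member's backwards. From M06-2X/def2-TZVP to ωB97M-V/def2-TZVP, +2.7 kcal/mol is the shift of the propanoyl member's reaction energy and +3.0 kcal/mol that of the 4-acetylphenyl member's; the difference was -3.8 kcal/mol and becomes -3.5 kcal/mol: a change of 0.3 kcal/mol. From 336 reactions of this class 399 pairs were formed and counted: the median sizes are 2.1 kcal/mol for the shift of a reaction energy and 0.2 kcal/mol for the change of a difference; in eight pairs out of ten the change stays at 0.6 kcal/mol or less; a lower member is named at M06-2X/def2-TZVP in 296 pairs; at ωB97M-V/def2-TZVP that member stays lower in 273, gives way in none, and the call is too close in 23; that count includes this pair. For a pair of the class that was not counted, the difference at ωB97M-V/def2-TZVP can be put equal to the one at M06-2X/def2-TZVP, a rule that is off by 0.6 kcal/mol or less eight times out of ten; the ranking is kept in 273 of 296 ranked pairs; one reaction energy alone shifts by 2.1 kcal/mol in the median, at least double the 0.2 kcal/mol of a difference; what is measured is the change of level, not the error of either level. This pair: a change of 0.3 kcal/mol in the difference, within the 0.6 kcal/mol that covers eight pairs in ten; at M06-2X/def2-TZVP as at ωB97M-V/def2-TZVP, the lower reaction energy belongs to the 4-acetylphenyl member.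

How often such an estimate holds was counted on some computed cases of the class; for further cases it may hold less often.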